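`CC(C)(c1c(F)c(F)c(F)c(F)c1F)[C:4]#[CH:7].C[S:1][OH:2]`

Start with what sits where on the drawing. C7 is the terminal alkyne carbon and carries its one hydrogen. C4, the internal alkyne carbon, is bonded to a quaternary carbon, and that carbon holds two methyl groups and a pentafluorophenyl ring. The ring and the two methyl groups are thus one atom away from C4, and all five fluorines stand on ring carbons. On the other partner, S1 carries a methyl group and O2, and O2 carries H2.

The whole thing as drawn: `CC(C)(c1c(F)c(F)c(F)c(F)c1F)[C:4]#[CH:7].C[S:1][OH:2]>>CC(C)(c1c(F)c(F)c(F)c(F)c1F)[C:4](=[CH2:7])[S@@:1](C)=[O:2]`.

As drawn, from left to right, this step is a syn addition of a sulfenic acid to an alkyne over five centres, giving the vinyl sulfoxide.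

Reading the two sides against each other: two bonds form, C7-H2 and C4-S1, and one breaks, O2-H2. C7-C4 drops to a double bond, and S1-O2 rises to a double bond. On the right, C4 carries S1 and the quaternary carbon, and C7 is a methylene end that holds the former H2 beside its original hydrogen. S1 keeps its methyl group and stays bonded to O2. So H2 and S1 are the atoms to follow, H2 going to the terminal carbon and S1 to the internal one.

Two conventions for later. The bond orders are of Wiberg's kind, in the IAO basis. Also, energies are given in electronic energy at B3LYP-D3(BJ)/def2-SVP in the gas phase and a barrier is counted from the complex of the two partners, unless something else is named.

Watching H2 and S1 along the computed path, 49% of the way along the stretch of the path in which the bonds change, the electronic energy at B3LYP-D3(BJ)/def2-SVP in the gas phase lies 15.3 kcal/mol above the complex of the two partners; C7-H2 measures 1.58 Å (bond order 0.24), C4-S1 measures 2.42 Å (0.30), O2-H2 measures 1.06 Å (0.63).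

Where does the transition state lie? The transition state lies at 56% of the stretch of the path in which the bonds change.

How far have the bond changes come there? Judged by how far the bond changes have come at the transition state, 41% on average (under 40% early, over 60% late), the transition state is central; the per cent of the stretch says where it lies on the way, which is another measure.

How high is that saddle point? The calculation gives a 15.9 kcal/mol barrier at B3LYP-D3(BJ)/def2-SVP in the gas phase, in electronic energy, above the complex of the two partners. Next to it I note an 18.8 kcal/mol barrier at ωB97M-V/def2-TZVP//B3LYP-D3(BJ)/def2-SVP in the gas phase, in electronic energy, above the complex of the two partners.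

H2 is the atom shared by O2-H2 and C7-H2. Do those two change as one event or one after the other? Along the path O2-H2 and C7-H2 change together.

And how do they compare at the transition state itself? At the transition state, O2-H2 and C7-H2 are about equally far along.

By which point of the stretch has each bond made half of its change? O2-H2 has made half of its change by 58% of the stretch of the path in which the bonds change, C7-H2 has made half of its change by 59% of that stretch, and C4-S1 has made half of its change by 57% of that stretch.

The path has a single stage.

For S1 and H2 again, 100% of the way along the stretch of the path in which the bonds change, the electronic energy at B3LYP-D3(BJ)/def2-SVP in the gas phase lies 9.0 kcal/mol below the complex of the two partners; C7-H2 measures 1.10 Å (bond order 0.89), C4-S1 measures 2.02 Å (0.76), O2-H2 measures 1.98 Å (0.05).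

At 100% of that stretch the path is not yet at its end: the energy there lies 5.9 kcal/mol above the minimum at the product end of the path. The step has a reaction energy of -14.9 kcal/mol at B3LYP-D3(BJ)/def2-SVP in the gas phase, in electronic energy, between the minima at the two ends of the path.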